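Question: what number is "the barrier" of this step, and what becomes of that number when the level of theory or the medium is changed?

The step as drawn is `N#Cc1ccc([C@H:2]2[CH2:6][CH:9]=[N:5]2)cc1>>N#Cc1ccc(/[CH:2]=[N:5]/[CH:9]=[CH2:6])cc1`. The reactant contains a four-membered ring with one nitrogen in it. C2 is the ring carbon that carries a hydrogen and a benzene ring, and on that benzene ring the cyano group stands para to C2. C2 is also the only stereocentre of the reactant. Its neighbours in the ring are N5 and the methylene carbon C6. C9 carries one hydrogen, is bonded to C6 and is joined to N5 by the double bond of the ring. Reading across to the product, C6-C2 breaks, so the ring opens. C6-C9 rises to a double bond, N5-C2 rises to a double bond, and C9-N5 drops to a single bond. No hydrogen moves. In the product, N5 stands between C2 and C9, and C6 is a methylene end.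

As drawn, from left to right, this step is a four-electron ring opening of a 1-azetine.

How high is the saddle point between these two structures? What happens to that height when the same geometries are taken to other levels? What happens when a continuum medium is added?

Barriers are counted from the reactant at its lowest located minimum; unless something else is named they are given in electronic energy, in the gas phase, at ωB97M-V/def2-TZVP//B3LYP-D3(BJ)/def2-SVP. For this step the calculation gives a barrier of 30.6 kcal/mol in electronic energy above the reactant at its lowest located minimum at ωB97M-V/def2-TZVP//B3LYP-D3(BJ)/def2-SVP in the gas phase.

Now the same geometries at the other levels. The barrier in electronic energy above the reactant at its lowest located minimum in the gas phase, always with the saddle point and the minima on both sides as optimised at B3LYP-D3(BJ)/def2-SVP, comes to 26.4 kcal/mol at B3LYP-D3(BJ)/def2-SVP, 26.7 kcal/mol at B3LYP/6-31G(d), 29.7 kcal/mol at PBE0-D3(BJ)/def2-SVP, 32.4 kcal/mol at ωB97X-D/def2-SVP and 30.6 kcal/mol at ωB97M-V/def2-TZVP.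

Three comparisons with the level of the geometries remain. For the first, set against B3LYP-D3(BJ)/def2-SVP, B3LYP/6-31G(d)//B3LYP-D3(BJ)/def2-SVP moves the barrier, counted from the reactant at its lowest located minimum, by 0.3 kcal/mol, which counts as about the same, both in electronic energy in the gas phase. For the second, set against B3LYP-D3(BJ)/def2-SVP, PBE0-D3(BJ)/def2-SVP//B3LYP-D3(BJ)/def2-SVP raises the barrier, counted from the reactant at its lowest located minimum, by 3.2 kcal/mol, both in electronic energy in the gas phase. For the third, set against B3LYP-D3(BJ)/def2-SVP, ωB97X-D/def2-SVP//B3LYP-D3(BJ)/def2-SVP raises the barrier, counted from the reactant at its lowest located minimum, by 6.0 kcal/mol, both in electronic energy in the gas phase.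

The last thing varied is the medium, in four continuum settings. With the first, going from the gas phase to a conductor-like polarizable continuum model of acetonitrile at B3LYP-D3(BJ)/def2-SVP, in electronic energy, moves the barrier, counted from the reactant at its lowest located minimum, by 0.6 kcal/mol, which counts as about the same. With the second, going from the gas phase to the SMD (solvation model based on density) continuum model of acetonitrile at B3LYP-D3(BJ)/def2-SVP, in electronic energy, raises the barrier, counted from the reactant at its lowest located minimum, by 1.5 kcal/mol. Turning to another solvent, going from the gas phase to a conductor-like polarizable continuum model of toluene at B3LYP-D3(BJ)/def2-SVP, in electronic energy, moves the barrier, counted from the reactant at its lowest located minimum, by 0.3 kcal/mol, which counts as about the same. With the fourth setting, going from the gas phase to the SMD (solvation model based on density) continuum model of toluene at B3LYP-D3(BJ)/def2-SVP, in electronic energy, raises the barrier, counted from the reactant at its lowest located minimum, by 1.1 kcal/mol.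

The step leads to the open chain `C=C/N=C/c1ccc(C#N)cc1`, and one question remains: how does this end of the path lie against the start? The step shows a reaction energy of -12.7 kcal/mol in electronic energy between the minima at the two ends of the path at B3LYP-D3(BJ)/def2-SVP in the gas phase. The calculation finds a reaction energy of -6.8 kcal/mol in electronic energy between the minima at the two ends of the path at ωB97M-V/def2-TZVP//B3LYP-D3(BJ)/def2-SVP in the gas phase.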